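Reacting atoms and what hangs on them, straight off the drawing: `C[C:5]#[N+:1][CH2-:8].CO/[CH:7]=[CH:3]/[N+](=O)[O-]>>CO[C@H:7]1[CH2:8][N:1]=[C:5](C)[C@@H:3]1[N+](=O)[O-]`. As drawn, from left to right, this step is a 1,3-dipolar cycloaddition of a nitrile ylide to an alkene. In the ylide, C8 is a methylene end with the formal minus charge. It is bonded to N1, which has the formal plus charge, and a triple bond runs from N1 to C5, which carries a methyl group. In the alkene, C7 carries a methoxy group and one hydrogen, while C3 carries a nitro group and one hydrogen; these two groups are drawn trans across C3-C7. The right side is one molecule with a five-membered ring that holds one nitrogen. Two bonds are new there. C5-C3 forms between the methyl-bearing carbon of the ylide and the nitro-bearing carbon of the alkene. C8-C7 forms between the methylene end and the methoxy-bearing carbon. The drawing breaks no bond: C3-C7 drops to a single bond, and the triple bond of the ylide appears as a carbon-nitrogen double bond in the ring. The formal charges on C8 and N1 are gone. C3 and C7 are stereocentres in the product, each drawn with a defined configuration. Both levels are run on one set of geometries, from B3LYP-D3(BJ)/def2-SVP; the comparison is of electronic energies in the gas phase; each reaction energy is taken between the separate, relaxed molecules of the two sides. The reaction energy of this step is -58.8 kcal/mol at B3LYP/def2-SVP, -66.2 kcal/mol at B3LYP-D3(BJ)/def2-SVP, a shift of -7.4 kcal/mol. Among the 262 steps counted for this class, shifts run from -9.0 kcal/mol to -6.1 kcal/mol in eight cases of ten, with a median of -7.4 kcal/mol; this step is among those counted and lies inside that span. With a further step of this class in hand, take 7.4 kcal/mol off its reaction energy at B3LYP/def2-SVP to estimate the one at B3LYP-D3(BJ)/def2-SVP, give or take 1.6 kcal/mol, that span's farthest reach from its median; that margin is on the change of level alone. Worked on this step, -58.8 kcal/mol less 7.4 kcal/mol makes -66.2 kcal/mol: the value at B3LYP-D3(BJ)/def2-SVP, to the tenth. With the geometries unchanged, a better level, ωB97M-V/def2-TZVP, gives this step a reaction energy of -74.0 kcal/mol.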